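`FC(F)(F)[C:1]#[N+:9][O-:7].C[C:3](c1ncco1)=[O:8]>>C[C@:3]1(c2ncco2)[O:7][N:9]=[C:1](C(F)(F)F)[O:8]1`

`C=C[C:1]#[N+:9][O-:7].C[C:3](c1ncco1)=[O:8]>>C=C[C:1]1=[N:9][O:7][C@@:3](C)(c2ncco2)[O:8]1`

Read from left to right, both reactions drawn here are of one class: each is a 1,3-dipolar cycloaddition of a nitrile oxide to a carbonyl group.

The single change between the two structures lies on C1 of the nitrile oxide: the trifluoromethyl member carries a trifluoromethyl group there, the vinyl member a vinyl group. Each nitrile oxide is a chain of three atoms, C1, N9 and O7, drawn with a triple bond C1-N9, a positive formal charge on N9 and a negative formal charge on O7. The second molecule is one ketone in both members: its carbonyl carbon C3, double-bonded to O8, bears a methyl group and an oxazole ring, attached through the ring carbon between the ring nitrogen and the ring oxygen. Two bonds form: C1-O8 and O7-C3. O8-C3 drops to a single bond, and C1-N9 is drawn as a double bond in the product; no bond breaks outright. The varied group stands directly on C1, an atom that gains a bond, and its own bonds are drawn alike on both sides. Each product is a five-membered ring of C3, O7, N9, C1 and O8, in which C3 holds the methyl group and the oxazole ring.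

The geometries come from B3LYP-D3(BJ)/def2-SVP for both kinds of energy, the harmonic frequencies from the same level; the two barriers have one kind of zero: the separated molecules; all barriers here come from one level, B3LYP-D3(BJ)/def2-SVP, in the gas phase; a gap is called only where it is larger than 1.0 kcal/mol; a free energy here means 298.15 K and an ideal gas at 1 atm for every molecule; at the saddle point the two molecules move as one: of two molecules' translation and rotation only one molecule's is left, and the free energy counts that loss where the electronic energy does not.

In electronic energy the barrier is 10.9 kcal/mol for the trifluoromethyl member and 8.1 kcal/mol for the vinyl member; the vinyl member's is the lower by 2.8 kcal/mol.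

In free energy one finds a barrier of 24.8 kcal/mol for the trifluoromethyl member and of 21.8 kcal/mol for the vinyl member; the vinyl member's is the lower by 3.0 kcal/mol.

The trifluoromethyl member's barrier moves by +13.9 kcal/mol from electronic energy to free energy, the vinyl member's by +13.7 kcal/mol; the vinyl member's barrier less the trifluoromethyl member's makes a gap of -2.8 kcal/mol before the change and of -3.0 kcal/mol after, a move of 0.2 kcal/mol.

With 38 pairs of 39 reactions of this class counted, barriers move by 13.4 kcal/mol in the median, gaps by 0.6 kcal/mol, each taken without its sign; in eight of ten pairs the gap moves by 1.4 kcal/mol at most; the order that is called in electronic energy, in 33 pairs, stands in free energy in 28, is turned round in none and is too close to call in 5; this pair is one of those counted.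

Turning to a further pair of the class, the gap in electronic energy stands for the gap in free energy, give or take 1.4 kcal/mol in eight cases of ten; a barrier by itself moves by 13.4 kcal/mol in the median, at least twice as far as a gap (0.6 kcal/mol); what is counted is how the change of the kind of energy carries through a pair, not the error of the harmonic treatment.

With 0.2 kcal/mol, the move of this pair's gap lies within the 1.4 kcal/mol that eight of ten keep; the order of the two holds, with the vinyl member the lower in electronic energy as in free energy.

How often such an estimate holds was counted on some computed cases of the class; for further cases it may hold less often.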